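In `CC(C)[C:2]#[N+:9][CH-:5]/[CH:7]=[N:1]/C>>CC(C)[c:2]1[n:1](C)[cH:7][cH:5][n:9]1` one bond has to be made, C2-N1, and none is drawn as broken: reactant and product are isomers, and no atom leaves. The step drawn here, read from left to right, is a ring closure of a C-imidoyl nitrile ylide to an imidazole.

The structures say what else has to change. In the reactant C2 bears the isopropyl group and is triply bonded to N9, which carries the formal positive charge. C5, with the formal negative charge, links N9 to C7, and C7 is doubly bonded to N1, which bears the methyl group. Joining C2 to N1 therefore closes a ring. The imidazole as drawn has five ring atoms: C2, N9, C5, C7 and N1. On the way there C5-C7 gains double-bond character and C7-N1 drops to a single bond, while C2-N9, drawn triple in the reactant, becomes a ring bond.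

The saddle point and the minima on both sides were optimised at B3LYP-D3(BJ)/def2-SVP, and each other level discussed here is a single point on those geometries. The discussion concerns this one saddle point and passes no judgement on any level. How high is the barrier to closing C2-N1? How far does that number differ from one level to another, and does the reaction energy differ as well?

Unless the sentence names something else, read every energy as electronic energy at B3LYP-D3(BJ)/def2-SVP in the gas phase and every barrier as measured from the reactant at its lowest located minimum. The shifts come ahead of the barriers themselves, one level at a time. With B3LYP-D3(BJ)/def2-SVP as the reference, B3LYP/6-31G(d)//B3LYP-D3(BJ)/def2-SVP gives a barrier, counted from the reactant at its lowest located minimum, that is 1.2 kcal/mol higher, in electronic energy in the gas phase. For the remaining level, with B3LYP-D3(BJ)/def2-SVP as the reference, ωB97X-D/def2-TZVP//B3LYP-D3(BJ)/def2-SVP moves the barrier, counted from the reactant at its lowest located minimum, by no more than 0.2 kcal/mol, in electronic energy in the gas phase: the two values count as about the same.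

Now for the barriers themselves, starting from the level of the geometry: level after level on the same structures (the saddle point and the minima on both sides, from B3LYP-D3(BJ)/def2-SVP), the barrier in electronic energy above the reactant at its lowest located minimum in the gas phase reads 1.9 kcal/mol at B3LYP-D3(BJ)/def2-SVP, 3.1 kcal/mol at B3LYP/6-31G(d) and 1.7 kcal/mol at ωB97X-D/def2-TZVP.

Now the reaction energies, taken in the same order of levels. The step from ylide to imidazole has a reaction energy of -58.2 kcal/mol at B3LYP-D3(BJ)/def2-SVP in the gas phase, in electronic energy, between the reactant and the product, each at its lowest located minimum. The next single point gives a reaction energy of -55.7 kcal/mol at B3LYP/6-31G(d)//B3LYP-D3(BJ)/def2-SVP in the gas phase, in electronic energy, between the reactant and the product, each at its lowest located minimum. The last of the three entries is a reaction energy of -64.6 kcal/mol at ωB97X-D/def2-TZVP//B3LYP-D3(BJ)/def2-SVP in the gas phase, in electronic energy, between the reactant and the product, each at its lowest located minimum.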